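Question: how high is the barrier of the step below, and how does that number vary with the kind of energy and with the point from which it is counted?

The reaction as drawn is `C[C:7](=O)[O:1][N-:8][C:6](=[O:9])[c:5]1cc(F)cc(F)c1>>C[C:7](=O)[O-:1].Fc1cc(F)c[c:5]([N:8]=[C:6]=[O:9])c1`. In the reactant, N8 carries the formal negative charge and has two neighbours. One is C6, a carbonyl carbon that bears O9 and the aromatic ring through C5. The other is O1, the oxygen of an acetate unit whose carbonyl carbon is C7. The ring carries two fluorines, both meta to C5. Comparing the two sides, C5-N8 forms, while C5-C6 and N8-O1 break, and C6-N8 rises to a double bond.

The step drawn here, read from left to right, is a Lossen rearrangement of an O-acyl hydroxamate anion to an isocyanate and a carboxylate ion.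

From these structures one would expect the weak nitrogen-oxygen bond to give way readily. The forecaster reasoned that carboxylate is a very good leaving group. It expected the negative nitrogen to push strongly. The forecaster thought that the meta fluorines would make the ring migrate less willingly, through an inductive effect. For the energy of the whole step, the forecaster reasoned that a strong carbon-nitrogen double bond replaces the weak nitrogen-oxygen bond. It also reasoned that the charge moves from a localized nitrogen to a carboxylate shared over two oxygens, but it was mistaken to call the starting charge localized, since N8 already shares it with O9. On the forecaster's reasoning, both changes should make the step strongly downhill.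

For the numbers that answer the question, barriers are counted from the reactant at its lowest located minimum; unless something else is named they are given in electronic energy, in a conductor-like polarizable continuum model of water, at ωB97M-V/def2-TZVP//B3LYP-D3(BJ)/ma-def2-SVP (with p functions on hydrogen); the geometries were optimised in that medium too.

The calculation gives a barrier of 33.0 kcal/mol in electronic energy above the reactant at its lowest located minimum at ωB97M-V/def2-TZVP//B3LYP-D3(BJ)/ma-def2-SVP (with p functions on hydrogen) in a conductor-like polarizable continuum model of water. Concerning this climb, the blind forecast of 21.0 kcal/mol for the barrier in electronic energy above the reactant at its lowest located minimum at ωB97M-V/def2-TZVP//B3LYP-D3(BJ)/ma-def2-SVP (with p functions on hydrogen) in a conductor-like polarizable continuum model of water came out 12.0 kcal/mol too low.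

Now the kinds of energy, one after the other. Zero-point energy enters first and brings a barrier of 30.0 kcal/mol in electronic energy with zero-point energy above the reactant at its lowest located minimum at ωB97M-V/def2-TZVP//B3LYP-D3(BJ)/ma-def2-SVP (with p functions on hydrogen) in a conductor-like polarizable continuum model of water. The enthalpy count comes to a barrier of 30.7 kcal/mol in enthalpy above the reactant at its lowest located minimum at ωB97M-V/def2-TZVP//B3LYP-D3(BJ)/ma-def2-SVP (with p functions on hydrogen) in a conductor-like polarizable continuum model of water. The free-energy count arrives at a barrier of 28.3 kcal/mol in free energy (harmonic, 1 atm) above the reactant at its lowest located minimum at ωB97M-V/def2-TZVP//B3LYP-D3(BJ)/ma-def2-SVP (with p functions on hydrogen) in a conductor-like polarizable continuum model of water. Going from electronic energy to free energy (harmonic, 1 atm) at B3LYP-D3(BJ)/ma-def2-SVP (with p functions on hydrogen) in a conductor-like polarizable continuum model of water lowers the barrier, counted from the reactant at its lowest located minimum, by 4.7 kcal/mol. The treatment of the low modes brings a barrier of 29.0 kcal/mol in free energy (low modes after Grimme, 1 atm) above the reactant at its lowest located minimum at ωB97M-V/def2-TZVP//B3LYP-D3(BJ)/ma-def2-SVP (with p functions on hydrogen) in a conductor-like polarizable continuum model of water.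

The standard state of a dissolved species is the reference concentration or pressure at which its free energy is stated. With the other standard state, the two free-energy counts read as a barrier of 28.3 kcal/mol in free energy (harmonic, 1 M) above the reactant at its lowest located minimum at ωB97M-V/def2-TZVP//B3LYP-D3(BJ)/ma-def2-SVP (with p functions on hydrogen) in a conductor-like polarizable continuum model of water and a barrier of 29.0 kcal/mol in free energy (low modes after Grimme, 1 M) above the reactant at its lowest located minimum at ωB97M-V/def2-TZVP//B3LYP-D3(BJ)/ma-def2-SVP (with p functions on hydrogen) in a conductor-like polarizable continuum model of water.

What of the starting point? The step begins from a single anion, so no partners have to be brought together, and the path has a minimum of its own at its reactant end. Counted from there, the calculation yields a barrier of 32.9 kcal/mol in electronic energy above the minimum at the reactant end of the path at ωB97M-V/def2-TZVP//B3LYP-D3(BJ)/ma-def2-SVP (with p functions on hydrogen) in a conductor-like polarizable continuum model of water.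

Where does the step lead? The path ends with a reaction energy of -28.3 kcal/mol in electronic energy between the minima at the two ends of the path at ωB97M-V/def2-TZVP//B3LYP-D3(BJ)/ma-def2-SVP (with p functions on hydrogen) in a conductor-like polarizable continuum model of water. The same two minima show a reaction energy of -33.6 kcal/mol in electronic energy between the minima at the two ends of the path at B3LYP-D3(BJ)/ma-def2-SVP (with p functions on hydrogen) in a conductor-like polarizable continuum model of water. The step closes with a reaction energy of -24.1 kcal/mol in electronic energy between the separate, relaxed molecules of the two sides at ωB97M-V/def2-TZVP//B3LYP-D3(BJ)/ma-def2-SVP (with p functions on hydrogen) in a conductor-like polarizable continuum model of water. As for the energy of the whole step, the blind forecast of -40.0 kcal/mol for the reaction energy in electronic energy between the separate, relaxed molecules of the two sides at ωB97M-V/def2-TZVP//B3LYP-D3(BJ)/ma-def2-SVP (with p functions on hydrogen) in a conductor-like polarizable continuum model of water came out 15.9 kcal/mol too low.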